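`COC(=O)[C:5]1=[CH:2][CH:7]=[CH:3][C@H:1]1[SiH3:6]`

What does putting methoxycarbonyl in place of methoxy on C5 do to this silyl shift?

Begin with the bonds that have to change: Si6-C5 forms and Si6-C1 breaks. C1 and C5 are neighbours in the ring, so the silyl group moves from one ring atom to the next. Around the ring the double bonds shift as well: C1-C3 and C2-C7 each rise to a double bond, and C5-C2 and C7-C3 each drop to a single bond. Written out with its labels, the methoxycarbonyl member is `COC(=O)[C:5]1=[CH:2][CH:7]=[CH:3][C@H:1]1[SiH3:6]>>COC(=O)[C@:5]1([SiH3:6])[CH:2]=[CH:7][CH:3]=[CH:1]1`, and the methoxy member is `CO[C:5]1=[CH:2][CH:7]=[CH:3][C@@H:1]1[SiH3:6]>>CO[C@@:5]1([SiH3:6])[CH:2]=[CH:7][CH:3]=[CH:1]1`.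

Now the change itself. The two members differ in the group on C5 and in nothing else, and C5 is a reacting atom: the new bond to Si6 forms there. What does a different group on that atom do to the barrier? And at the transition state, what charge do the reacting atoms carry, how far have the two bonds come, and where does each step end?

A word on the energies: barriers are counted from the reactant at its lowest located minimum; unless something else is named they are given in electronic energy, in the gas phase, at ωB97M-V/def2-TZVP//B3LYP-D3(BJ)/def2-SVP. In the calculation, from the methoxy member to the methoxycarbonyl member the barrier in electronic energy above the reactant at its lowest located minimum at ωB97M-V/def2-TZVP//B3LYP-D3(BJ)/def2-SVP in the gas phase goes down by 5.8 kcal/mol, from 19.3 kcal/mol to 13.5 kcal/mol.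

Now turn to the two transition states. For the terms used there, bond orders are Wiberg bond orders in the IAO basis and charges are IAO charges, at B3LYP-D3(BJ)/def2-SVP. The group stands on C5. Start at that atom: what charge does it carry? The calculation finds that the charge on C5 at the transition state of the methoxy member, 0.09 e, is more positive than that at the transition state of the methoxycarbonyl member, -0.16 e. The other end of the new bond is Si6, the atom that travels. At Si6, the charge on Si6 at the transition state of the methoxy member, 0.67 e, is more negative than that at the transition state of the methoxycarbonyl member, 0.71 e.

How far have Si6-C5 and Si6-C1 come? The mean share of their change in bond order that the two forming and breaking bonds have made at the transition state of the methoxy member, 60%, is larger than that at the transition state of the methoxycarbonyl member, 54%. Where does each transition state stand on the way from reactant to product? Here the transition state of the methoxy member is late, and the transition state of the methoxycarbonyl member is central. What of C1, the atom that Si6 leaves, and of how evenly the bonds change? The two members are about the same in the charge on C1 and the synchronicity, all at the transition state.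

The product carries the silyl group and the varied group on the same atom, C5. What energy separates it from the reactant? For this step, the calculation has it that the reaction energy in electronic energy between the separate, relaxed molecules of the two sides at ωB97M-V/def2-TZVP//B3LYP-D3(BJ)/def2-SVP in the gas phase for the methoxy member, 14.1 kcal/mol, is higher than that for the methoxycarbonyl member, 4.5 kcal/mol. The two barriers appear again in the calculation of the geometries: the barrier in electronic energy above the reactant at its lowest located minimum at B3LYP-D3(BJ)/def2-SVP in the gas phase for the methoxycarbonyl member, 16.0 kcal/mol, is lower than that for the methoxy member, 20.9 kcal/mol.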